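Problem: for the fragmentation `[H]/[N:4]=[C:1](/C=C)[CH2:6][CH:5](C)[OH:8]>>C[CH:5]=[O:8].C=C[C:1]([NH2:4])=[CH2:6]`, what are the barrier above the reactant and the reaction energy? Give both in the following convention. The RGD1 data set reports no path followed from this saddle point at a DFT level; it assigned the saddle point to this reaction with a trained classifier. The saddle point and the energies are the set's: electronic energies at B3LYP-D3/TZVP in the gas phase, each side as the set optimised it, each molecule on its own. Ours, at B3LYP-D3(BJ)/def2-SVP on the set's geometries, are the bond orders (Wiberg, IAO basis) and the IAO charges.

Solution. The drawn structures fix the bonds. In the reactant, H8 sits on the hydroxyl oxygen O8, and C5 is joined through the methylene carbon C6 to the imine carbon C1. In the products, the former H8 sits on N4 and the two carbons C5 and C6 belong to different molecules. So N4-H8 forms, while O8-H8 and C5-C6 break. C5-O8 rises to a double bond, C6-C1 rises to a double bond, and C1-N4 drops to a single bond. The reacting atoms N4, C1, C6, C5, O8 and H8 close a ring of six atoms at the transition state.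

How high is the barrier? The forecaster reasoned from the related fragmentation of a hydroxy ketone and expected this case to be easier. It reasoned that the imine nitrogen should take up the proton more readily than a carbonyl oxygen would. The vinyl group on C1 and the methyl group on C5 were expected to stabilise the emerging products. A contact between the hydroxyl group and N4 in the reactant was thought to work the other way. The computed climb is a barrier above the reactant that comes to 36.7 kcal/mol. On that height, the blind forecast of 26.0 kcal/mol for the barrier lies 10.7 kcal/mol under the calculated value. The two sides differ by a reaction energy that comes to 12.5 kcal/mol. For the back reaction this leaves a reverse barrier of 24.2 kcal/mol above the separate products.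

Where does H8 stand at the saddle point? The forecaster argued that the basic nitrogen should place H8 closer to N4 than to O8. It pictured a stretched N4-H8 bond and expected only a residual contact to O8. The optimised saddle point has 1.23 Å for N4-H8 and 1.30 Å for O8-H8 and 2.02 Å for C5-C6 at the transition state. The forecast of 1.12 Å for N4-H8 is 0.11 Å shorter than the calculated value and counts as a hit. For the breaking bond to oxygen, the forecast of 1.45 Å for O8-H8 is 0.15 Å longer than the calculated value and counts as a hit. In terms of bond order, at the transition state, O8-H8 and N4-H8 are about equally far along.

Answer: a barrier of 36.7 kcal/mol above the reactant at B3LYP-D3/TZVP; a reaction energy of 12.5 kcal/mol at B3LYP-D3/TZVP.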